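How far can the median barrier of a reaction class stand in for the barrier of one member? This case lets us put the question to a single molecule and then see what the calculation says.

Start with the drawings. The reactant is `Cc1c(O)coc1O`, written with labels as `C[c:8]1[c:1](O)o[cH:5][c:6]1O`. It is a furan: a five-membered ring of four carbons and one oxygen. C1 and C5 are the two carbons beside the ring oxygen. C1 bears a hydroxyl group, C5 bears a hydrogen, C6 bears the second hydroxyl group, and C8 bears the methyl group. The product is `CC1=C(O)C2OC12O`, with labels `C[C:8]1=[C:6](O)[CH:5]2O[C:1]21O`. In it C1 and C5 are joined directly, so the ring oxygen now bridges two bonded carbons and an epoxide is fused to a four-membered carbon ring of C1, C5, C6 and C8.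

Which bonds have to move for that? C1-C5 forms. C1-C8 drops to a single bond. C6-C8 rises to a double bond. C6-C5 drops to a single bond. Nothing breaks as drawn, and nothing leaves the molecule. The reacting atoms C1 and C5 at the saddle point make a ring of three atoms with the bridging oxygen.

How high is the climb for such a ring contraction? Before the answer, the convention: energies are given in electronic energy at ωB97M-V/def2-TZVP//B3LYP-D3(BJ)/def2-SVP in the gas phase, unless something else is named, and a barrier is counted from the minimum at the reactant end of the path. For this furan the calculation finds an 81.0 kcal/mol barrier in electronic energy above the minimum at the reactant end of the path at ωB97M-V/def2-TZVP//B3LYP-D3(BJ)/def2-SVP in the gas phase. And where does the bicyclic product end up? The two ends of the path are separated by a reaction energy of 56.0 kcal/mol in electronic energy between the minima at the two ends of the path at ωB97M-V/def2-TZVP//B3LYP-D3(BJ)/def2-SVP in the gas phase. As for where the saddle point lies along the way, the transition state is early.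

Now the class, and what makes it one.

The class is defined by the bonds that form and change their bond order (C1-C5 forms, and C1-C8 and C6-C8 and C6-C5 change their bond order), by one reactant molecule and by the RGD1 data set, computed anew at B3LYP-D3(BJ)/def2-SVP; nothing else is shared by rule. The numbers of the class are counted over the 39 reactions of this class from the RGD1 data set that we have computed anew, each with a path of our own that joins its two ends.

Counted in that way, the anchor is a median barrier of the class of 86.2 kcal/mol in electronic energy above the minimum at the reactant end of the path. Toward the bottom of the spread stands a 10th-percentile barrier of the class of 75.5 kcal/mol. The energy change from end to end has its own midpoint, a median reaction energy of the class of 57.2 kcal/mol in electronic energy.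

What does the card say for this molecule when this molecule is taken out of the count? In the event, the class card's estimate of 86.3 kcal/mol for the barrier in electronic energy above the minimum at the reactant end of the path at ωB97M-V/def2-TZVP//B3LYP-D3(BJ)/def2-SVP in the gas phase, made without this reaction, came out 5.3 kcal/mol too high. How good is such a stand-in across the set? The check gives a mean absolute error of 5.7 kcal/mol for the card's own estimate of the barrier in electronic energy (the median of the other members), each member left out in turn. Counted another way, for 23% of the members the left-out estimate lies within two kcal/mol of the calculated barrier.

Last, the geometry. How close have C1 and C5 come when the saddle point is reached? Across the set, the spread runs between a 10th-percentile C1-C5 length of 1.82 Å at the transition states of the class and a 90th-percentile C1-C5 length of 1.94 Å. The optimised saddle point of this reaction has C1-C5 at 1.89 Å at the transition state. Against that, the class card's estimate of 1.86 Å for C1-C5 at the transition state, made without this reaction, came out 0.03 Å too short.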